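`FC(F)(F)[C:6]([CH:7]=[C:3]=[O:8])=[O:1].C=C[CH:4]=[O:9]`

Which bonds have to be made, and which broken, around O1, C4, C3 and O9? Read them off the drawn reaction: `FC(F)(F)[C:6]([CH:7]=[C:3]=[O:8])=[O:1].C=C[CH:4]=[O:9]>>C=C[C@@H:4]1[O:1][C:6](C(F)(F)F)=[CH:7][C:3](=[O:8])[O:9]1`.

The step drawn here, read from left to right, is a [4+2] cycloaddition of an alpha-oxoketene with a carbonyl compound to a 1,3-dioxin-4-one.

What do you have on the left? In the alpha-oxoketene, C3 is the ketene carbon, doubly bonded to O8 and to C7. C7 carries one hydrogen and is singly bonded to C6, a ketone carbon with O1 as its oxygen and a trifluoromethyl group as its other substituent. The partner is propenal: C4 is its aldehyde carbon, doubly bonded to O9, and it bears one hydrogen and a vinyl group.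

And on the right? The product holds one six-membered ring with two oxygen atoms in it. O1-C4 is a new bond, and so is C3-O9. No bond is lost outright. O1-C6 drops to a single bond, C7-C3 drops to a single bond, and C4-O9 drops to a single bond, while C6-C7 rises to a double bond.

What sits at the reacting atoms now? C4 lies between O1 and O9, bears the hydrogen and the vinyl group, and is a stereocentre, drawn as one configuration. C3 lies between O9 and C7, with O8 outside the ring as its carbonyl oxygen.

By reaction energy is meant the difference between the separate, relaxed molecules of the two sides; the comparison is of electronic energies in the gas phase; one set of geometries, optimised at B3LYP-D3(BJ)/def2-SVP, serves both levels.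

The reaction energy of this step is -28.6 kcal/mol at M06-2X/def2-TZVP, -26.5 kcal/mol at ωB97M-V/def2-TZVP; the shift is +2.1 kcal/mol.

For this class (473 counted steps), the same change of level shifts the reaction energy by +1.9 kcal/mol in the median, by +1.2 kcal/mol to +2.5 kcal/mol in eight of ten; among those counted, this step lies inside that span.

With a further step of this class in hand, the reaction energy at ωB97M-V/def2-TZVP is estimated as the one at M06-2X/def2-TZVP plus 1.9 kcal/mol, allowing 0.7 kcal/mol, as far as that span reaches from the median; such a margin covers the move from one level to the other and says nothing of the error left at the second.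

On this step: -28.6 kcal/mol plus 1.9 kcal/mol gives -26.7 kcal/mol; at ωB97M-V/def2-TZVP the calculation gives -26.5 kcal/mol; the difference, 0.2 kcal/mol, is inside the margin.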